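`C[O:8][C:9](=O)/[N:4]=[C:5](/C)O`

Question: how high is the barrier, and what does the transition state look like, when the methoxy oxygen O8 of `C[O:8][C:9](=O)/[N:4]=[C:5](/C)O` moves from C9 to C5 to give `C[O:8][C:5](C)(O)[N:4]=[C:9]=O`?

On seeing the structures, the forecaster pictured the methoxy oxygen passing from one carbon to the other across the bridging nitrogen N4. As drawn, C5-O8 forms and C9-O8 breaks, and the reacting atoms C9, N4, C5 and O8 close a ring of four atoms at the transition state. The forecaster reasoned that a migration through so small a ring would be poorly aligned. It reasoned that the ester carbon-oxygen bond to be cleaved would be strong because of its conjugation with the carbonyl group. The forecaster thought that the hydroxyl group on C5 would make that carbon a weaker electrophile, and it thought that the methyl group there would not help either. From these points the forecaster concluded that the climb should be a costly one. For the geometry, the forecaster expected the bridging oxygen to lie almost equally distant from both carbons. It reasoned that the carbonyl side would keep the tighter grip on its oxygen, so the new bond should be slightly the longer of the two. The forecaster judged that such a shift would be nearly symmetric, and it concluded that the transition state should be central.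

Now the calculation, beginning with the geometry. The optimised saddle point has a single imaginary frequency of 375i cm-1. In it the new bond appears as C5-O8 at 1.86 Å at the transition state, against C5-O8 at 1.40 Å at the product end of the path. The blind forecast of 1.95 Å for C5-O8 at the transition state was 0.09 Å too long, which counts as a hit. The bond to the carbonyl carbon starts as C9-O8 at 1.35 Å at the reactant end of the path, and the saddle point has C9-O8 at 1.64 Å at the transition state. For this second distance, the forecast of 1.85 Å for C9-O8 was 0.21 Å too long.

The next question is how far the bonds have come. In what follows, by bond order is meant the Wiberg bond order in the IAO basis, by charge the IAO charge, at B3LYP-D3(BJ)/def2-SVP. The computed structure shows a bond order of 0.41 for C5-O8 at the transition state and a bond order of 0.58 for C9-O8. Across the pair, the two forming and breaking bonds have made 44% of their change in bond order on average, and the saddle point has a synchronicity of 0.95 at the transition state. On the place of the saddle point along the path, the blind forecast that the transition state would be central holds: the transition state is central.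

What remains is the energy. By convention, energies are given in electronic energy at ωB97M-V/def2-TZVP//B3LYP-D3(BJ)/def2-SVP in the gas phase, unless something else is named, and a barrier is counted from the minimum at the reactant end of the path. The product minimum lies at a reaction energy of 6.3 kcal/mol in electronic energy between the minima at the two ends of the path at ωB97M-V/def2-TZVP//B3LYP-D3(BJ)/def2-SVP in the gas phase. The calculation finds a 39.8 kcal/mol barrier in electronic energy above the minimum at the reactant end of the path at ωB97M-V/def2-TZVP//B3LYP-D3(BJ)/def2-SVP in the gas phase. As to the height, the blind forecast of 45.0 kcal/mol for the barrier in electronic energy above the minimum at the reactant end of the path at ωB97M-V/def2-TZVP//B3LYP-D3(BJ)/def2-SVP in the gas phase was 5.2 kcal/mol too high.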